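Start with what you can read straight off the drawing. In `C[CH:2]=[C:8]=O`, C2 carries a methyl group and a hydrogen, and it is double-bonded to C8, which also holds a doubly bonded oxygen. In `C[Si](C)(C)OC[CH:1]=[O:3]`, C1 is the aldehyde carbon: it carries a hydrogen, it is double-bonded to O3, and next to it sits a methylene group that leads through an oxygen to a silicon with three methyl groups. What has to happen between these two molecules? Two new bonds form, C2-C1 and C8-O3. C2-C8 drops to a single bond, and C1-O3 drops to a single bond. The product, `C[C@H:2]1[C:8](=O)[O:3][C@@H:1]1CO[Si](C)(C)C`, holds a four-membered ring. C2 keeps its methyl group, and C1 keeps its arm with the silicon.

What would you say from the structures alone? The forecaster reasoned that C8 should be strongly electrophilic and that O3 should be the nucleophilic end of the carbonyl. It reasoned that the methyl group and the silicon arm would leave this electronic picture unchanged. The forecaster concluded that C8-O3 would change before C2-C1. It expected C2-C1 to close only afterwards, in one continuous descent. That descent should run in a single stage, with no intermediate plateau. The forecaster judged that the transition state would be central. The forecaster argued that charge separation with no solvent around would push the barrier up.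

Now walk the path with me from the reactant end. What follows is electronic energy at B3LYP-D3(BJ)/def2-SVP in the gas phase wherever nothing else is named, with each barrier counted from the complex of the two partners. Charges are IAO charges and bond orders are Wiberg bond orders in the IAO basis. Keep your eye on the two gaps that must close, the one between C2 and C1 and the one between C8 and O3. Near the reactant end of the path, at 3% of the stretch of the path in which the bonds change the electronic energy at B3LYP-D3(BJ)/def2-SVP in the gas phase is 10.7 kcal/mol above the complex of the two partners, with C2-C1 at 2.56 Å (bond order 0.06), C8-O3 at 2.35 Å (0.05).

Then go on to the top of the barrier. Where does the transition state lie? The transition state comes at 37% of the stretch of the path in which the bonds change. What kind of saddle point is this? The blind forecast that the transition state would be central does not hold: judged by how far the bond changes have come, the transition state is early. How high is the top? The climb comes out as a 22.7 kcal/mol barrier in electronic energy above the complex of the two partners at B3LYP-D3(BJ)/def2-SVP in the gas phase. Beside it, place a 24.0 kcal/mol barrier in electronic energy above the complex of the two partners at ωB97M-V/def2-TZVP//B3LYP-D3(BJ)/def2-SVP in the gas phase. On the height, the blind forecast of 28.0 kcal/mol for the barrier in electronic energy above the complex of the two partners at B3LYP-D3(BJ)/def2-SVP in the gas phase was 5.3 kcal/mol too high.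

Now the two new bonds at that same point. Do they change together, or one after the other? At the transition state, C2-C1 and C8-O3 are about equally far along. Take each bond along the whole stretch next. C2-C1 reaches half of its change at 45% of the stretch of the path in which the bonds change, and C8-O3 reaches half of its change at 47% of that stretch. As for the sequence, the blind forecast that C8-O3 would change before C2-C1 along the path stays open: the calculation does not settle it.

Now leave the saddle point and head for the product end, with your eye on the same two distances. On that side of the barrier, at 76% of the stretch of the path in which the bonds change the electronic energy at B3LYP-D3(BJ)/def2-SVP in the gas phase is 3.8 kcal/mol below the complex of the two partners, with C2-C1 at 1.76 Å (bond order 0.85), C8-O3 at 1.45 Å (0.88). And the shape of the whole path? The blind forecast that the path would run in one stage holds: the path has a single stage.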